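Start with the groups, read off the drawing: `C[C:1]1=[C:6](Cl)[CH2:5][C:2](=[O:9])[CH2:8]1>>C[C:1]([C:6](Cl)=[CH2:5])=[CH2:8].[C-:2]#[O+:9]`. On the left stands a ketone, and its carbonyl carbon C2 carries O9 and two ring neighbours, C5 and C8. Both neighbours are methylene groups, each with two hydrogens and no substituent. The ring as drawn has five atoms: C2, C5, C6, C1 and C8. C6 and C1 are its two alkene carbons, joined by the ring double bond. C6 bears a chlorine atom and is bonded to C5. C1 bears a methyl group and is bonded to C8. So the chlorine stands on the neighbour of one methylene group and the methyl group on the neighbour of the other. C2 itself bears nothing beyond O9 and those two methylene carbons.

The step drawn here, read from left to right, is a cheletropic loss of carbon monoxide from a cyclic ketone to a diene.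

On the right stand two molecules, the diene `[CH2:8]=[C:1](C)[C:6](=[CH2:5])Cl` and carbon monoxide `[C-:2]#[O+:9]`. Notes on what changes between them and the ketone. Two bonds break, C5-C2 and C8-C2, and these are the two bonds that tie C2 into the ring. No new connection between atoms appears anywhere in the drawing, so every other change is one of bond order. C5-C6 rises to a double bond. C1-C8 rises to a double bond. C6-C1 drops to a single bond. C2-O9 rises to a triple bond, drawn with a formal negative charge on C2 and a formal positive charge on O9.

Now the diene, atom by atom. Its chain runs C8, C1, C6, C5. C8 and C5 are the two methylene ends, each still with its two hydrogens. C1 and C6 are the two inner carbons, and each still carries its group from the ketone: the methyl group on C1, the chlorine on C6. Carbon count as a check: six carbons on the left, five in the diene and one in carbon monoxide. No hydrogen moves, and neither the chlorine nor the methyl group changes its carbon.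

At B3LYP-D3(BJ)/def2-SVP in the gas phase: electronic energies, counted from the minimum at the reactant end of the path; a bond's progress is the share made of its change in Wiberg bond order between the path's two ends. 55.9 kcal/mol up to the saddle point, +30.8 kcal/mol from end to end of the path. The saddle point has C5-C2 at 2.12 Å (bond order 0.41) and C8-C2 at 2.11 Å (bond order 0.41). There the two breaking bonds have come 57% of their way on the mean; in its class, 333 steps computed alike, the median is 58% and eight of ten lie between 56% and 60%: this step lies at the lower edge of that span, within a point of its end. Of these steps the half with a reaction energy of +28.4 kcal/mol or under has its saddle points at a median of 57%, the other half at 58%: within a point of each other: in this class the two halves do not part; this step is of the more uphill half. Three classes computed alike, in the order of their median reaction energies, each with that median and with the median of how far the bonds have come at its saddle points: an allylboration of an aldehyde, 67 steps: -36.4 kcal/mol, 38%; a [2+2] cycloaddition of a ketene with an alkene to a cyclobutanone, 53 steps: -28.4 kcal/mol, 41%; this step's class, 333 steps: +28.4 kcal/mol, 58%. In this step's class the bonds have come within 2 points of the class's median in eight of ten or more of the steps: so much to allow for on a next step of the class. This step's reaction energy is better taken from ωB97M-V/def2-TZVP, which on the same geometries gives +26.2 kcal/mol. At ωB97M-V/def2-TZVP the median reaction energy for this step's class would be about +24 kcal/mol in place of +28.4 kcal/mol.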